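`CS(=O)(=O)[N:3]=[N+:1]=[N-:8].C/[CH:5]=[CH:9]/C`

Sulfonyl group on N3, a methyl group and a hydrogen on each of C5 and C9: that is what sits at the reacting atoms in `CS(=O)(=O)[N:3]=[N+:1]=[N-:8].C/[CH:5]=[CH:9]/C>>CS(=O)(=O)[N:3]1[N:1]=[N:8][C@@H:9](C)[C@@H:5]1C`. The azide is a chain of three nitrogens. N3 carries the sulfur, N1 stands in the middle, and N8 is the terminal atom with nothing else attached. The alkene is drawn trans, and its two carbons carry the same set of groups.

As drawn, from left to right, this step is a 1,3-dipolar cycloaddition of an azide to an alkene.

Two bonds form, N3-C5 and N8-C9. Reading round the drawn product gives a ring of five atoms: N3, N1, N8, C9, C5. C5-C9 drops to a single bond, and N3-N1 drops to a single bond as well. At the saddle point the reacting atoms form a ring of five atoms.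

Two things are open here. How high does this saddle point lie above the two separated molecules, and how much energy separates the two sides of the step? Then the real question for these notes: how far do those numbers differ from level to level for this one saddle point?

The saddle point and the minima on both sides were optimised at B3LYP-D3(BJ)/def2-SVP, and every other level below is a single point on those geometries. Energies are given in electronic energy at B3LYP-D3(BJ)/def2-SVP in the gas phase and a barrier is counted from the separated molecules, unless something else is named. Start at the level of the optimisation, where the calculation gives a barrier that comes to 11.5 kcal/mol above the separated molecules, in electronic energy at B3LYP-D3(BJ)/def2-SVP in the gas phase. For the two sides of the step, the same level has a reaction energy that comes to -30.4 kcal/mol between the separate, relaxed molecules of the two sides, in electronic energy at B3LYP-D3(BJ)/def2-SVP in the gas phase. Those two values are my reference for everything that comes next.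

Next entry: the basis set stays and the functional is swapped. On the same geometries this comes out as a barrier that comes to 11.9 kcal/mol above the separated molecules, in electronic energy at PBE0-D3(BJ)/def2-SVP//B3LYP-D3(BJ)/def2-SVP in the gas phase. Across the whole step it yields a reaction energy that comes to -37.5 kcal/mol between the separate, relaxed molecules of the two sides, in electronic energy at PBE0-D3(BJ)/def2-SVP//B3LYP-D3(BJ)/def2-SVP in the gas phase. With B3LYP-D3(BJ)/def2-SVP as the reference, PBE0-D3(BJ)/def2-SVP//B3LYP-D3(BJ)/def2-SVP moves the barrier, counted from the separated molecules, by no more than 0.4 kcal/mol, in electronic energy in the gas phase: the two values count as about the same.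

Now a different functional with two basis sets. On the same geometries we get a barrier that comes to 15.7 kcal/mol above the separated molecules, in electronic energy at M06-2X/6-31G(d)//B3LYP-D3(BJ)/def2-SVP in the gas phase. The two sides are separated by a reaction energy that comes to -37.5 kcal/mol between the separate, relaxed molecules of the two sides, in electronic energy at M06-2X/6-31G(d)//B3LYP-D3(BJ)/def2-SVP in the gas phase. With B3LYP-D3(BJ)/def2-SVP as the reference, M06-2X/6-31G(d)//B3LYP-D3(BJ)/def2-SVP gives a barrier, counted from the separated molecules, that is 4.2 kcal/mol higher, in electronic energy in the gas phase.

Same functional, other basis set. On those geometries the calculation now returns a barrier that comes to 21.2 kcal/mol above the separated molecules, in electronic energy at M06-2X/def2-TZVP//B3LYP-D3(BJ)/def2-SVP in the gas phase. Its value for the whole step is a reaction energy that comes to -29.3 kcal/mol between the separate, relaxed molecules of the two sides, in electronic energy at M06-2X/def2-TZVP//B3LYP-D3(BJ)/def2-SVP in the gas phase. With B3LYP-D3(BJ)/def2-SVP as the reference, M06-2X/def2-TZVP//B3LYP-D3(BJ)/def2-SVP gives a barrier, counted from the separated molecules, that is 9.7 kcal/mol higher, in electronic energy in the gas phase.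

The last functional also comes with two basis sets. On those geometries the first entry for it is a barrier that comes to 16.5 kcal/mol above the separated molecules, in electronic energy at ωB97X-D/6-311+G(d,p)//B3LYP-D3(BJ)/def2-SVP in the gas phase. For the two sides it has a reaction energy that comes to -34.6 kcal/mol between the separate, relaxed molecules of the two sides, in electronic energy at ωB97X-D/6-311+G(d,p)//B3LYP-D3(BJ)/def2-SVP in the gas phase. With B3LYP-D3(BJ)/def2-SVP as the reference, ωB97X-D/6-311+G(d,p)//B3LYP-D3(BJ)/def2-SVP gives a barrier, counted from the separated molecules, that is 5.0 kcal/mol higher, in electronic energy in the gas phase.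

One more basis set closes the series. On the same geometries it returns a barrier that comes to 20.5 kcal/mol above the separated molecules, in electronic energy at ωB97X-D/def2-TZVP//B3LYP-D3(BJ)/def2-SVP in the gas phase. Between the two sides stands a reaction energy that comes to -29.4 kcal/mol between the separate, relaxed molecules of the two sides, in electronic energy at ωB97X-D/def2-TZVP//B3LYP-D3(BJ)/def2-SVP in the gas phase. With B3LYP-D3(BJ)/def2-SVP as the reference, ωB97X-D/def2-TZVP//B3LYP-D3(BJ)/def2-SVP gives a barrier, counted from the separated molecules, that is 9.0 kcal/mol higher, in electronic energy in the gas phase.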